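`O=C(N[NH:4][C:3](=[O:8])[N:1]1[CH2:6]CC[C@H:5]1[C:7](=O)[NH:2]C(c1ccccc1)c1ccccc1)[C@H](C)N`

I start with the rings. A saturated pyrrolidine ring holds N1, C5 and C6, and a pair of phenyl rings sits apart from it on a shared carbon. The link between them runs from C5 through the amide carbon C7 to the amide nitrogen, which bears H2 and that shared carbon. Here is the whole molecule: `O=C(N[NH:4][C:3](=[O:8])[N:1]1[CH2:6]CC[C@H:5]1[C:7](=O)[NH:2]C(c1ccccc1)c1ccccc1)[C@H](C)N`. I read the moving part off the drawing, and it is C3-N1. The step is a turn around the carbon-nitrogen bond of a urea. C3 also carries O8 and N4, and N4 leads through a further nitrogen to an alanine carbonyl. The neural network potential OrbMol v2 gave both geometries and energies. I set down the forecast before I open those results.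

The forecaster judged the C3-N1 link weaker than in a plain amide, for the carbonyl was shared with a further donor, N4, and crowding around the fully substituted ring nitrogen cut its conjugation a little more. In the form it leaves, C5 lay on the side of O8, and the forecaster saw H2 of the side-chain amide reaching back to O8 to close a hydrogen-bonded ring. That contact looked valuable in the gas phase, with a urea oxygen as a strong acceptor, and the forecaster added its loss on top of the bare twist. In the form it reaches, the forecaster pictured C6 by O8 and C5 beside N4, with the hydrogen on N4 turning toward the oxygen on C7 to form a comparable ring. The bulky group on C5 next to N4 would strain that form, and the hydrazide hydrogen seemed only a reasonable donor, so the end was placed somewhat above the start. At the transition state, the forecaster reasoned, N1 would pyramidalize, its lone pair would leave the carbonyl system, and the axis would stretch.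

Now I open the results. The potential mimics ωB97M-V in def2-TZVPD. I take the energies first. Barriers start from the starting minimum, as gas-phase electronic energy. I find a saddle point 13.1 kcal/mol above the start. The barrier belongs to a single initial conformer. The forecast of 14.0 kcal/mol for the barrier lay 0.9 kcal/mol too high. The end lies 4.8 kcal/mol above the start. For end minus start the forecast stood at 2.0 kcal/mol, 2.8 kcal/mol too low. That leaves a barrier of 8.3 kcal/mol for the way back.

Next I follow the atoms. In the form it leaves C5 stands on the side of O8, and in the form it reaches C6 does. In the form it leaves the torsion O8-C3-N1-C6 is about 180°, at the transition state 46°, in the form it reaches about 5°. The torsion angle O8-C3-N1-C5 passes from about -5° in the form it leaves to -72° at the saddle point and to about -160° in the form it reaches. At the transition state both groups on N1 lean toward O8, one on each face of the carbonyl plane. Then I check the bond itself. At the transition state C3-N1 stands at 1.43 Å; it is 1.35 Å in the form it leaves and 1.36 Å in the form it reaches. For the axis at the saddle point the guess came to 1.44 Å, 0.01 Å too long. In the form it leaves the angle sum at N1 is 360°, at the saddle point about 330°, in the form it reaches 359°. At the saddle point C3-O8 stands at 1.21 Å; it is 1.23 Å in the form it leaves and 1.22 Å in the form it reaches. C3-N4 goes from 1.39 Å through 1.36 Å in the transition structure to 1.41 Å. Last I look at the side chain. The contact H2···O8 passes from 1.9 Å through 3.1 Å in the transition state to 5.1 Å. C5-C7 turns as well on the way. Just one of the two paths over the top was computed.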